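How high is the barrier of this step, and how much does the number depend on the level of theory?

Let us take it slowly and start with the ring of atoms in which the bonds change. Here is the reaction as drawn: `C=CC[N:9]=[N+:6]=[N-:2].CC(=O)[C:5](C)=[CH2:7]>>C=CC[N:9]1[N:6]=[N:2][CH2:7][C@:5]1(C)C(C)=O`. At the saddle point the reacting atoms N9, N6, N2, C7 and C5 form a ring of five atoms. Now read the drawing around that ring. N9 is the azide nitrogen that carries the allyl group, N6 is the central nitrogen, and N2 is the terminal one. In the other molecule, C5 carries a methyl group and an acetyl group, and C7 is the methylene end of the double bond C5-C7. Two bonds form: N9-C5 and N2-C7. In the product, C5-C7 drops to a single bond, and N9-N6 drops to a single bond as well. The double bond of the allyl group stands unchanged on the right-hand side. As drawn, from left to right, this step is a 1,3-dipolar cycloaddition of an azide to an alkene. The saddle point is s-trans: the non-reacting carbonyl group on C5 has its oxygen on the side of its bond to C5 away from the double bond C5-C7.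

The saddle point and the minima on both sides were optimised at B3LYP-D3(BJ)/def2-SVP in the gas phase. That is the geometry's own level, and every other level here is a single point on those structures. Three questions are open. How high is the barrier at the geometry's own level? What does each other level give? How large is each shift?

What follows is electronic energy at B3LYP-D3(BJ)/def2-SVP in the gas phase, with each barrier counted from the separated molecules, wherever nothing else is named. For this step the calculation arrives at a barrier of 10.7 kcal/mol in electronic energy above the separated molecules at B3LYP-D3(BJ)/def2-SVP in the gas phase. Take the other levels in the order of their names: first the two that differ from the geometry's own level in basis set alone, then the two that differ in functional and basis set as well. The first of them gives the step a barrier of 10.5 kcal/mol in electronic energy above the separated molecules at B3LYP-D3(BJ)/6-31G(d)//B3LYP-D3(BJ)/def2-SVP in the gas phase. The second assigns it a barrier of 16.1 kcal/mol in electronic energy above the separated molecules at B3LYP-D3(BJ)/def2-TZVP//B3LYP-D3(BJ)/def2-SVP in the gas phase. Turning to the remaining two, the step shows a barrier of 18.2 kcal/mol in electronic energy above the separated molecules at ωB97M-V/def2-TZVP//B3LYP-D3(BJ)/def2-SVP in the gas phase. The last level leaves it with a barrier of 20.1 kcal/mol in electronic energy above the separated molecules at ωB97X-D/def2-TZVP//B3LYP-D3(BJ)/def2-SVP in the gas phase.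

Now the reaction energies, in the same order of levels. The step starts from a reaction energy that comes to -25.9 kcal/mol in electronic energy between the separate, relaxed molecules of the two sides at B3LYP-D3(BJ)/def2-SVP in the gas phase. Next comes a reaction energy that comes to -26.6 kcal/mol in electronic energy between the separate, relaxed molecules of the two sides at B3LYP-D3(BJ)/6-31G(d)//B3LYP-D3(BJ)/def2-SVP in the gas phase. The level after that gives a reaction energy that comes to -18.3 kcal/mol in electronic energy between the separate, relaxed molecules of the two sides at B3LYP-D3(BJ)/def2-TZVP//B3LYP-D3(BJ)/def2-SVP in the gas phase. For the remaining two, the step has a reaction energy that comes to -28.4 kcal/mol in electronic energy between the separate, relaxed molecules of the two sides at ωB97M-V/def2-TZVP//B3LYP-D3(BJ)/def2-SVP in the gas phase. The list closes with a reaction energy that comes to -26.0 kcal/mol in electronic energy between the separate, relaxed molecules of the two sides at ωB97X-D/def2-TZVP//B3LYP-D3(BJ)/def2-SVP in the gas phase.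

Last come the shifts of the barrier, level by level, in that order. Set against B3LYP-D3(BJ)/def2-SVP, B3LYP-D3(BJ)/6-31G(d)//B3LYP-D3(BJ)/def2-SVP moves the barrier, counted from the separated molecules, by 0.2 kcal/mol: the two values count as about the same; both barriers are in electronic energy in the gas phase. For the next level, set against B3LYP-D3(BJ)/def2-SVP, B3LYP-D3(BJ)/def2-TZVP//B3LYP-D3(BJ)/def2-SVP raises the barrier, counted from the separated molecules, by 5.4 kcal/mol; both barriers are in electronic energy in the gas phase. Set against B3LYP-D3(BJ)/def2-SVP, ωB97M-V/def2-TZVP//B3LYP-D3(BJ)/def2-SVP raises the barrier, counted from the separated molecules, by 7.5 kcal/mol; both barriers are in electronic energy in the gas phase. Set against B3LYP-D3(BJ)/def2-SVP, ωB97X-D/def2-TZVP//B3LYP-D3(BJ)/def2-SVP raises the barrier, counted from the separated molecules, by 9.4 kcal/mol; both barriers are in electronic energy in the gas phase.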